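A: The forecaster had the structures, the bonds that change, the level and the medium, and it had no number from the calculation. The step as drawn: `FC(F)(F)C(F)(F)[C@@H]1C[C@@H:5]2[N:4]=[N:7][C@H:2]1[CH:3]=[N:6]2>>FC(F)(F)C(F)(F)[C@@H]1C[CH:5]=[N:6][CH:3]=[CH:2]1.[N:7]#[N:4]`

B: What kind of step is that?

A: The step drawn here, read from left to right, is a retro-Diels-Alder loss of dinitrogen from the bicyclic adduct of an azine and an alkene.

B: Read the atoms for me.

A: C2 and C5 are the bridgeheads, and each carries one hydrogen. Three two-atom bridges join them. In one, N7 and N4 are doubly bonded. In another, C3 and N6 are doubly bonded, with C3 on C2 and N6 on C5. The third holds two saturated carbons: the one on C2 bears the pentafluoroethyl group, and a methylene carbon links it to C5.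

B: And what has to change?

A: C2-N7 breaks and N4-C5 breaks, so N7 and N4 leave as dinitrogen. C2-C3 rises to a double bond, C5-N6 rises to a double bond, N7-N4 rises to a triple bond, and N6-C3 drops to a single bond. A six-membered ring stays behind, with N6 bonded to C5 and C3.

B: What did the forecaster make of that?

A: The forecaster reasoned that the stability of dinitrogen would make the step quite exothermic. It reasoned that the transition state should then come early, with both breaking bonds stretched yet still some way from severed.

B: And the cost of getting there?

A: The forecaster argued that the imine bridge would lower it, since the electrons of the breaking bonds could flow into the forming conjugated system. It expected a limited gain from the product ring. The forecaster concluded with one figure for the barrier.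

B: Were the two breaking bonds alike in that reasoning?

A: The forecaster reasoned that they would differ. It expected the carbon side to accommodate the electron flow better. It expected C2-N7 to stay a little shorter than N4-C5 at the transition state, and it guessed one length for each.

B: Then the energies.

A: Unless the sentence names something else, read every energy as enthalpy at ωB97M-V/def2-TZVP on geometries from B3LYP-D3(BJ)/def2-SVP in the gas phase and every barrier as measured from the reactant at its lowest located minimum. For the whole step the calculation has a reaction energy of -38.3 kcal/mol between the separate, relaxed molecules of the two sides, in enthalpy at ωB97M-V/def2-TZVP//B3LYP-D3(BJ)/def2-SVP in the gas phase.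

B: How high is the climb?

A: The computed path has a barrier of 9.9 kcal/mol above the reactant at its lowest located minimum, in enthalpy at ωB97M-V/def2-TZVP//B3LYP-D3(BJ)/def2-SVP in the gas phase. The blind forecast of 25.0 kcal/mol for the barrier in enthalpy above the reactant at its lowest located minimum at ωB97M-V/def2-TZVP//B3LYP-D3(BJ)/def2-SVP in the gas phase came out 15.1 kcal/mol too high.

B: One climb or several?

A: The path runs in one stage.

B: Now the two breaking bonds, starting from the bicycle.

A: The reactant has C2-N7 measuring 1.51 Å at the reactant end of the path and N4-C5 measuring 1.51 Å.

B: And at the top of the path?

A: The optimised structure has C2-N7 measuring 1.87 Å at the transition state. The forecast of 2.05 Å for C2-N7 came out 0.18 Å too long. The bond on the far bridgehead appears as N4-C5 measuring 1.79 Å. The forecast of 2.12 Å for N4-C5 came out 0.33 Å too long. Side by side, N4-C5 at the transition state, 1.79 Å, is shorter than C2-N7, 1.87 Å. The forecast that C2-N7 would stay the shorter of the two does not hold.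

B: Now the electrons.

A: Charges are IAO charges and bond orders are Wiberg bond orders in the IAO basis, at B3LYP-D3(BJ)/def2-SVP. On the bridge nitrogens the reactant carries -0.10 e on N7 at the reactant end of the path and -0.10 e on N4. The saddle structure carries -0.05 e on N7 at the transition state and -0.06 e on N4. The bridgehead carbons start with -0.09 e on C2 at the reactant end of the path and 0.05 e on C5. Their counterparts in the saddle structure are -0.12 e on C2 at the transition state and 0.05 e on C5.

B: What do the bonds themselves look like up there?

A: The calculation shows C2-N7 with a bond order of 0.55 and N4-C5 with a bond order of 0.59. The departing bridge has N7-N4 with a bond order of 2.35. The ring has C2-C3 with a bond order of 1.26, C5-N6 with a bond order of 1.27 and N6-C3 with a bond order of 1.57.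

B: How far along is that, as a share of the whole change?

A: C2-N7 stands at 41% of its change in bond order, and N4-C5 stands at 37% of its change in bond order. On average the two breaking bonds stand at 39% of their change in bond order. At the transition state, C2-N7 and N4-C5 are about equally far along. The blind forecast that the transition state would be early holds: the transition state is early.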